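Question: how long does the four-membered ring of `[H]/N=[C:1]1\[C-:9](O)[C:6](C)(C)[N@H+:7]1O` last when it opens to `[H]/N=[C:1](\[C:9](O)=[C:6](C)C)[NH:7]O`, and how high is the barrier on the way?

One bond has to be given up: N7-C6 breaks, and with it the ring of C1, C9, C6 and N7 is opened. In the drawings C9-C6 then rises to a double bond, the negative formal charge on C9 and the positive one on N7 are gone, and N7 stays attached to C1 alone, still carrying its hydroxyl group and its hydrogen. No bond is newly made. At the transition state the reacting atoms form a ring of four atoms. What does this opening cost, and what does that cost come to in time?

For the cost a convention is needed: energies are given in free energy (low modes after Grimme, 1 M) at ωB97M-V/def2-TZVP//B3LYP-D3(BJ)/def2-SVP in the gas phase, unless something else is named, and a barrier is counted from the minimum at the reactant end of the path. The calculation finds a barrier of 16.4 kcal/mol in free energy (low modes after Grimme, 1 M) above the minimum at the reactant end of the path at ωB97M-V/def2-TZVP//B3LYP-D3(BJ)/def2-SVP in the gas phase.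

A rate constant here is what transition state theory gives for such a free-energy barrier at one stated temperature, for the gas phase. A half-life is the time after which half of the starting molecules are left at that rate constant. Only one molecule takes part, so nothing has to be said about concentration.

For this ring opening the theory gives an Eyring rate constant of 2.0 x 10^-6 s-1 at 195 K (-78 °C), from the free energy (low modes after Grimme, 1 M) barrier carried to that temperature. That rate constant yields a half-life of 4.1 d at 195 K (-78 °C), from the free energy (low modes after Grimme, 1 M) barrier carried to that temperature. Such a time is measured in days.

How firmly do these two values stand? None of these times is sharper than the barrier behind it, and a barrier at this level may be off by 3 to 5 kcal/mol, which at room temperature is a factor of about 160 to 4,600 in rate.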